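On seeing `OC(/C=C/c1sccc1)=C\C(=O)/[CH:2]=[CH:5]/c1ccc(cc1)O.[cH:4]1o[cH:6][cH:1][cH:8]1>>c1(ccc(O)cc1)[C@H:5]1[C@H:2](C(=O)/C=C(/C=C/c2cccs2)O)[C@H:6]2O[C@@H:4]1[CH:8]=[CH:1]2`, the forecaster thought that the furan would have to give up its aromatic stabilisation. The forecaster had the structures, the bonds that change, the method and the questions, and no number. In kind, the step is a Diels-Alder reaction.

What has to be known here? How high is the climb, and how long are C5-C4 and C2-C6 in the transition structure? The drawing settles only the connections. C2 carries the carbonyl group and C5 the para-hydroxyphenyl group, and C4 and C6 are the furan carbons bonded to oxygen. C5-C4 and C2-C6 are the new bonds. In the product the furan oxygen bridges C4 and C6, C8-C1 turns into a double bond, and C2-C5, C4-C8 and C1-C6 drop to single bonds.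

The forecaster reasoned that the para-hydroxyphenyl group would weaken the electrophilic character of the alkene by donation. It thought that the conjugation between this ring and the alkene would be lost as well. Against this, the forecaster argued that the neighbouring enol would activate the carbonyl group. Contact between the extended substrate and the furan was expected to lower the energy of the transition state. For the geometry, the forecaster reasoned that the carbonyl group would polarise the alkene and make C5 the electrophilic end. It expected charge to flow from the furan into the enone. The forecaster concluded that C5-C4 should be the shorter of the two new bonds. It thought that the aryl group at C5 would oppose this somewhat, so the difference between the two should be moderate.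

What stands behind the answers? The neural network potential OrbMol v2 yielded the coordinates and energies. The potential mimics ωB97M-V/def2-TZVPD. A small network trained on similar steps at the potential's target DFT level corrected both geometries and energies. The zero is the isolated molecules, in gas-phase electronic energy.

The height comes first. The reactants face a 19.7 kcal/mol barrier. The blind guess of 21.0 kcal/mol for the barrier lay 1.3 kcal/mol too high. The path was traced from a single starting conformer.

How much energy separates the two sides? The step has a -8.8 kcal/mol reaction energy, between the separated, relaxed molecules of the two sides.

Next, what has to be known about the bonds themselves is how far each has changed. Wiberg bond orders and charges are from GFN2-xTB. The two new bonds appear as C5-C4 with a bond order of 0.43 in the transition state and C2-C6 with a bond order of 0.31. Within the furan ring the calculation gives C4-C8 with a bond order of 1.28, C8-C1 with a bond order of 1.56 and C1-C6 with a bond order of 1.32. The alkene part has C2-C5 with a bond order of 1.36.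

That leaves the lengths, and each needs its own answer. How long is the bond at C5? The optimised structures have a C5-C4 separation of 1.56 Å at the path's product end and C5-C4 at 2.01 Å in the transition structure. The forecast of 2.13 Å for C5-C4 was 0.12 Å too long.

And the bond at C6? Here the calculation returns C2-C6 of length 1.57 Å in the path's last minimum and C2-C6 at 2.20 Å at the saddle. The forecast of 2.40 Å for C2-C6 lay 0.20 Å too long. The carbonyl group on the alkene lies under the diene (endo), and the other approach is not told here.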